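`C[C:6](=[CH2:2])[CH-:5][N+:4]#[C:9]c1ccc([N+](=O)[O-])cc1`

Which bonds have to be made and broken here, and between which of the labelled atoms C2, N4, C5, C6 and C9: `C[C:6](=[CH2:2])[CH-:5][N+:4]#[C:9]c1ccc([N+](=O)[O-])cc1>>C[C:6]1=[CH:5][N:4]=[C:9](c2ccc([N+](=O)[O-])cc2)[CH2:2]1`?

As drawn, from left to right, this step is a 1,5-electrocyclisation of a C-vinyl nitrile ylide.

What stands on the left? The reactant `[CH2:2]=[C:6](C)[CH-:5][N+:4]#[C:9]c1ccc([N+](=O)[O-])cc1` is a single open-chain molecule, with two formal charges in its reacting chain: N4 is positive, and C5, which carries one hydrogen, is negative. N4 is triply bonded to C9. At the far end of the chain, C2 is a methylene end, double-bonded to C6.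

What stands on the right? The product `C[C:6]1=[CH:5][N:4]=[C:9](c2ccc([N+](=O)[O-])cc2)[CH2:2]1` is again a single molecule, a five-membered ring with one nitrogen atom. N4 and C5 carry no formal charge in it.

Which bond is new? C9-C2 forms. It joins the two ends of the chain and closes the ring. This is the one bond drawn between atoms that had none.

Which bonds are gone? No pair of bonded atoms comes apart, and the drawing shows no bond that breaks. The changes lie in bond orders. C9-N4 drops to a double bond, from the triple bond of the reactant. C6-C2 drops to a single bond. C5-C6 rises to a double bond.

What sits at the reacting atoms? C9 bears a phenyl ring with a nitro group para to C9. C6 bears a methyl group.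

In this class one molecule becomes another; a single level serves throughout, B3LYP-D3(BJ)/def2-SVP in the gas phase, for geometries and harmonic frequencies too; a reaction energy here is the product side's energy less the reactant side's, taken between the reactant and the product, each at its lowest located minimum.

The electronic reaction energy of this step, -43.4 kcal/mol, becomes -41.4 kcal/mol with zero-point energy: the correction amounts to +2.0 kcal/mol.

With the count of molecules unchanged no vibration is won from free motion or lost to it; each vibration holds zero-point energy even at absolute zero, and the correction comes from how stiff the vibrations are on either side.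

Class aside, over 14,077 computed steps in which one molecule becomes another, none larger than 26 non-hydrogen atoms, the middle one of the corrections is 0.0 kcal/mol; four in five stay between -0.9 kcal/mol and +1.8 kcal/mol; a step of an unknown class can go by its electronic reaction energy alone, give or take 1.8 kcal/mol.

Narrowed to this class (99 counted steps) the median correction is +1.9 kcal/mol and four in five fall between +1.6 kcal/mol and +2.1 kcal/mol; this step's own correction lies inside that range.

The reaction energy with zero-point energy of a further step of this class is estimated by its electronic reaction energy plus 1.9 kcal/mol, the margin being 0.3 kcal/mol, that range's farthest reach from its median; such a margin covers the correction alone and says nothing of how accurate either reaction energy is.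

This step by the coarser rule: -43.4 kcal/mol unchanged, against -41.4 kcal/mol from the calculation, a gap of 2.0 kcal/mol, outside that rule's margin of 1.8 kcal/mol.

Worked with the class's median, -43.4 kcal/mol plus 1.9 kcal/mol comes to -41.5 kcal/mol, 0.1 kcal/mol from the computed -41.4 kcal/mol, inside the class's margin of 0.3 kcal/mol; of the two the class's rule lands nearer. On the same geometries the more reliable ωB97M-V/def2-TZVP gives this step an electronic reaction energy of -52.3 kcal/mol.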